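The question is which bonds change in this step, between which atoms, and what stands at each reacting atom. In the reactant `C[N+:8](C)([O-:9])[CH2:5]/[CH:1]=[CH:6]/c1ccccc1`, N8 carries a formal positive charge and bears two methyl groups, the oxygen O9 with its formal negative charge, and the methylene carbon C5. C5 is joined to C1, and C1 is double-bonded to C6, which bears one hydrogen and a phenyl group; this double bond is drawn trans. The product is `C[N:8](C)[O:9][C@H:6](c1ccccc1)[CH:1]=[CH2:5]`. The step drawn here, read from left to right, is a [2,3]-Meisenheimer rearrangement of an allylic amine oxide. Between the two structures, C6-O9 forms and C5-N8 breaks. C6-C1 drops to a single bond, and C1-C5 rises to a double bond. In the product, C6 is a stereocentre drawn with one configuration, and it holds the phenyl group, its hydrogen, O9 and C1. O9 links C6 to N8, and both O9 and N8 are drawn without formal charge. C5 is now the terminal methylene end of a vinyl group on C6. Barriers are told in electronic energy, at B3LYP-D3(BJ)/def2-SVP; the zero of every barrier is the reactant at its lowest located minimum; no structure was relaxed in a solvent model: each such model acts on the gas-phase geometries as they are. This step's barrier stands at 16.1 kcal/mol in a conductor-like polarizable continuum model of acetonitrile and at 15.0 kcal/mol in the SMD (solvation model based on density) continuum model of acetonitrile; that makes a shift of -1.1 kcal/mol. Across the 89 steps counted in this class, the same change of model shifts the barrier by -1.0 kcal/mol in the median, and by -1.5 kcal/mol to -0.8 kcal/mol in eight of ten; this step is one of the counted; it lies within that span. If a further step of this class is in question, the class's rule gives that step's barrier in the SMD model of acetonitrile as the one in the conductor-like model of acetonitrile less 1.0 kcal/mol, in most cases within 0.5 kcal/mol, the span's greatest distance from the median; the margin takes up the spread of the shift: how near a continuum model comes to a real solvent is another matter. Carried out on this step, the rule gives 16.1 kcal/mol less 1.0 kcal/mol, that is 15.1 kcal/mol; the calculation in the SMD model of acetonitrile gives 15.0 kcal/mol; the gap, 0.1 kcal/mol, lies inside the margin; without the 1.0 kcal/mol of the rule the gap is 1.1 kcal/mol.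

How often such an estimate holds was counted on some computed cases of the class; for further cases it may hold less often.

On the same geometries the more reliable ωB97M-V/def2-TZVP puts this step's gas-phase barrier 11.8 kcal/mol higher than B3LYP-D3(BJ)/def2-SVP does.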